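`CC(=O)/[CH:6]=[N+:2](/C)[O-:8].C[C:9](C)=[CH:4][N+](=O)[O-]`

The one change between these two reactions is the group on C6: an acetyl group in one member, a cyclopropyl group in the other. The acetyl member is drawn as `CC(=O)/[CH:6]=[N+:2](/C)[O-:8].C[C:9](C)=[CH:4][N+](=O)[O-]>>CC(=O)[C@H:6]1[N:2](C)[O:8][C:9](C)(C)[C@@H:4]1[N+](=O)[O-]`, and the cyclopropyl member as `C/[N+:2]([O-:8])=[CH:6]/C1CC1.C[C:9](C)=[CH:4][N+](=O)[O-]>>C[N:2]1[O:8][C:9](C)(C)[C@@H:4]([N+](=O)[O-])[C@@H:6]1C1CC1`. The alkene partner, `C[C:9](C)=[CH:4][N+](=O)[O-]`, is the same in both, and so is the methyl group on N2. In each reaction two bonds form in the same step, C6-C4 and O8-C9, and the product holds a ring of five atoms. The varied group stands directly on C6, an atom that gains a bond. The other new bond, O8-C9, lies at the opposite end of the dipole, with N2 between O8 and C6.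

This placement opens several questions. How high is the barrier in each member? Does C6-C4, the bond at the carbon that carries the group, differ between the members, or does O8-C9 at the opposite end? What happens to the charges on the reacting atoms, and where does the step end?

For the energies, energies are given in electronic energy at ωB97M-V/def2-TZVP//B3LYP-D3(BJ)/def2-SVP in the gas phase and a barrier is counted from the separated molecules, unless something else is named. In the calculation, going from the acetyl member to the cyclopropyl member lowers the barrier in electronic energy above the separated molecules at ωB97M-V/def2-TZVP//B3LYP-D3(BJ)/def2-SVP in the gas phase by 2.9 kcal/mol, from 9.6 kcal/mol to 6.7 kcal/mol.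

The two transition states come next, bond by bond, and for what follows, the charges are IAO charges and the bond orders are of Wiberg's kind, in the IAO basis, at B3LYP-D3(BJ)/def2-SVP. C6-C4 is the bond at the carbon that bears the group. The optimised saddle point of the acetyl member shows a C6-C4 distance of 2.24 Å at the transition state of the acetyl member, and that of the cyclopropyl member shows a C6-C4 distance of 2.21 Å at the transition state of the cyclopropyl member. Then comes O8-C9, at the opposite end of the dipole. O8-C9 at the transition state of the acetyl member, 1.84 Å, is shorter than that bond at the transition state of the cyclopropyl member, 1.91 Å. Which of the two new bonds has come further in the acetyl member? Here, at the transition state of the acetyl member, O8-C9 is further along than C6-C4. As for the position on the path, the transition state is central in both members.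

The charges on the reacting atoms can be placed side by side as well. At the carbon bearing the group, the charge on C6 at the transition state of the cyclopropyl member, 0.01 e, is more positive than that at the transition state of the acetyl member, -0.07 e. On the oxygen of the dipole, the charge on O8 at the transition state of the cyclopropyl member, -0.42 e, is more negative than that at the transition state of the acetyl member, -0.36 e. For the two alkene carbons, the two members are about the same in the charge on C4 and the charge on C9, all at the transition state.

The step ends in `CC(=O)[C@@H]1[C@@H]([N+](=O)[O-])C(C)(C)ON1C` for the acetyl member and in `CN1OC(C)(C)[C@@H]([N+](=O)[O-])[C@@H]1C1CC1` for the cyclopropyl member. For that end point, the reaction energy in electronic energy between the separate, relaxed molecules of the two sides at ωB97M-V/def2-TZVP//B3LYP-D3(BJ)/def2-SVP in the gas phase for the acetyl member, -34.8 kcal/mol, is higher than that for the cyclopropyl member, -37.9 kcal/mol. The barriers can also be read at the level of the geometries, where the barrier in electronic energy above the separated molecules at B3LYP-D3(BJ)/def2-SVP in the gas phase for the acetyl member, 6.0 kcal/mol, is higher than that for the cyclopropyl member, 1.9 kcal/mol.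

Does the barrier go along with the O8-C9 distance at the transition state?

In this pair the lower barrier in electronic energy above the separated molecules at ωB97M-V/def2-TZVP//B3LYP-D3(BJ)/def2-SVP in the gas phase goes with the longer O8-C9 distance at the transition state.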